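The reactant `C[c:9]1[n:2][nH][c:1](=O)[n:4]1C` is a five-membered ring holding three nitrogen atoms and two carbon atoms. C1 is the carbonyl carbon; it is bonded to its oxygen, to the methyl-bearing nitrogen N4 and to the unlabelled ring nitrogen that carries a hydrogen. That nitrogen is in turn bonded to N2, N2 to C9, and C9, which bears a methyl group, to N4. In the product `C/[N:4]=[C:9](\C)[N:2]1N[C:1]1=O` the carbonyl carbon sits in a three-membered ring with N2 and the hydrogen-bearing nitrogen, while C9 stands outside that ring, attached to N2 and drawn with a double bond to N4. Two bonds change as drawn: C1-N2 forms and N4-C1 breaks. The reacting atoms C1, N2, C9 and N4 make up a ring of four atoms at the transition state.

The forecaster reasoned that the reactant would give up the stabilization of its conjugated ring in exchange for a small ring of two nitrogens and a carbonyl carbon. It reasoned that the amidine left behind could not compensate for this loss, so the transition state should look like the product and lie late. The forecaster argued that the oxygen and the lone pair of the neighbouring unlabelled nitrogen would support C1 while its bond to N4 loosens. The closing of the three-membered ring was expected to finish the process, so the breaking bond was expected to change before the forming one. All of this was expected to happen within a single stage through one transition state. The forecaster judged that the price of the lost ring stabilization and of the new small ring should set the height of the barrier.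

Following the path calls for conventions: the level is B3LYP-D3(BJ)/def2-SVP in the gas phase and the energies are given in electronic energy, unless something else is named; a barrier is counted from the minimum at the reactant end of the path. For the bonds, charges are IAO charges and bond orders are Wiberg bond orders in the IAO basis. The place to look at the start of the stretch is the carbonyl carbon and its two nitrogen partners: 3% into the stretch of the path in which the bonds change, the electronic energy at B3LYP-D3(BJ)/def2-SVP in the gas phase stands at 42.4 kcal/mol above the minimum at the reactant end of the path; C1-N2 is 2.19 Å long (bond order 0.04), N4-C1 is 1.52 Å long (0.92). What to watch next is the distance from C1 to each of the two nitrogens at the middle of the stretch. There, 50% into that stretch the energy stands at 93.6 kcal/mol; C1-N2 is 1.87 Å long (bond order 0.31), N4-C1 is 1.95 Å long (0.44). Where does the top of the path lie? The calculation answers that the transition state comes at 59% of the stretch of the path in which the bonds change. On the character of that point, the blind forecast that the transition state would be late does not hold: judged by how far the bond changes have come, the transition state is central. On the sequence of the two bonds, the forecast that N4-C1 would change before C1-N2 along the path has the numbers leaning its way: they put N4-C1 ahead, though not by enough on every measure for a firm call. As for the shape of the profile, the forecast that the path would run in one stage holds: the path runs in one stage.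

How high is the climb? The calculation gives a barrier of 96.7 kcal/mol in electronic energy above the minimum at the reactant end of the path at B3LYP-D3(BJ)/def2-SVP in the gas phase. With the second functional on the same geometries it gives a barrier of 92.9 kcal/mol in electronic energy above the minimum at the reactant end of the path at ωB97M-V/def2-TZVP//B3LYP-D3(BJ)/def2-SVP in the gas phase. On the height, the blind forecast of 65.0 kcal/mol for the barrier in electronic energy above the minimum at the reactant end of the path at B3LYP-D3(BJ)/def2-SVP in the gas phase came out 31.7 kcal/mol too low.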